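`F[C:2]1=[CH:5][C@H:7]2O[C@@H:8]1[CH:1]=[CH:3]2`

Start with what the drawing gives you, where fluorine sits on C2, hydrogen on C5, and one oxygen bridges C7 and C8: `F[C:2]1=[CH:5][C@H:7]2O[C@@H:8]1[CH:1]=[CH:3]2>>F[C:2]#[CH:5].o1[cH:7][cH:3][cH:1][cH:8]1`. The step drawn here, read from left to right, is a retro-Diels-Alder loss of an alkyne from a 7-oxanorbornadiene to a furan. What do you have on the left? One bicyclic molecule, `F[C:2]1=[CH:5][C@@H:7]2[CH:3]=[CH:1][C@H:8]1O2`, whose six-membered carbon ring carries that oxygen bridge and two carbon-carbon double bonds, one of them C2-C5. And on the right? Two molecules: the alkyne `[CH:5]#[C:2]F`, built on C2 and C5, and the furan `[cH:1]1[cH:3][cH:7]o[cH:8]1`, a five-membered ring of the oxygen with C7, C3, C1 and C8. Which bonds are gone? C7-C5 breaks and C8-C2 breaks, and with these two bonds lost the two molecules stand apart. Which bonds are new? No two atoms that were apart become bonded, and the new bonds you draw lie between atoms already joined. C2-C5 rises to a triple bond. In the furan, written with alternating bonds, C7-C3 rises to a double bond, C1-C8 rises to a double bond, and C3-C1 drops to a single bond. The level is B3LYP-D3(BJ)/def2-SVP in the gas phase, for geometries and harmonic frequencies too; a reaction energy here is the product side's energy less the reactant side's, taken between the separate, relaxed molecules of the two sides; throughout this class one molecule becomes two. This step's reaction energy: 23.4 kcal/mol in electronic energy, 20.0 kcal/mol with zero-point energy; the correction is -3.4 kcal/mol. The correction is a change in zero-point energy, the energy that every vibration keeps even at absolute zero: two molecules made from one have fewer vibrations together than the one had. Over 8,144 computed steps of every class in which one molecule becomes two (up to 24 non-hydrogen atoms), the median correction is -3.8 kcal/mol, four in five from -5.0 kcal/mol to -2.4 kcal/mol; where no class is known, take 3.8 kcal/mol off the electronic reaction energy and keep a margin of 1.4 kcal/mol. Counting this class alone, 242 steps give a median correction of -3.8 kcal/mol, four in five between -4.4 kcal/mol and -3.0 kcal/mol; the step told here stands inside that range. For a further step of the class: take 3.8 kcal/mol off its electronic reaction energy to obtain the one with zero-point energy; margin 0.8 kcal/mol, that range's farthest reach from its median; neither margin says how accurate a reaction energy is at this level: each measures the spread of the correction. On this step the coarser rule gives 19.6 kcal/mol against 20.0 kcal/mol computed: 0.4 kcal/mol apart, inside the coarser rule's margin of 1.4 kcal/mol. The class's rule yields 23.4 kcal/mol less 3.8 kcal/mol, that is 19.6 kcal/mol, and leaves 0.4 kcal/mol to the computed 20.0 kcal/mol: inside the class's margin of 0.8 kcal/mol; of the two rules neither lands nearer.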